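At the reactant end of the path no bond has started to change: the azide chain stands open on its carbon, and its terminal nitrogen has no bond to the nitrogen that will receive it. The step as drawn is `C/[C:4]([N:9]=[N+:7]=[N-:1])=[N:3]\c1ccoc1>>C[c:4]1[n:9][n:7][n:1][n:3]1-c1ccoc1`. The step drawn here, read from left to right, is an azide-tetrazole ring closure.

In the reactant, C4 has three neighbours: the carbon of a methyl group, N9 of the azide chain, and N3, to which it is drawn with a double bond. N3 bears a furan ring. The attachment carbon of that ring is separated from the ring oxygen by one ring carbon on one side and by two on the other. The azide chain runs from N9 through N7 to N1, with a formal positive charge on N7 and a formal negative charge on N1, and N7-N1 is drawn as a double bond.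

One bond forms in this step: N3-N1. It joins the end of the azide chain to the nitrogen that carries the furan ring. No bond breaks. With N3-N1 in place, the atoms C4, N9, N7, N1 and N3 make up a five-membered ring, so the product holds a tetrazole ring of four nitrogens and one carbon. The product as drawn carries no formal charge.

Four bonds that exist in the reactant remain in the product with another drawn character, as aromatic bonds. N3-C4, drawn double in the reactant, is a bond of the new ring. C4-N9, drawn single in the reactant, is a bond of that ring as well, and so are N9-N7 and N7-N1, both drawn double in the reactant.

The groups stay on the atoms that held them. The methyl group remains on C4, which is now a ring carbon. The furan ring remains on N3, which is now a ring nitrogen, so the product has two rings linked by one bond. None of the furan ring's own bonds belongs to the changes of this step. N9, N7 and N1 carry no group at either end of the path.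

How far a bond has come means the share that it has made of its change in Wiberg bond order between the path's two ends; energies are electronic, at B3LYP-D3(BJ)/def2-SVP, in the gas phase, counted from the minimum at the reactant end of the path. The step has a barrier of 14.3 kcal/mol and a reaction energy of -11.3 kcal/mol. The saddle point has N3-N1 at 2.15 Å (bond order 0.34). The 382 steps of its class, computed alike, have a median of 36% for how far the forming bond has come at the saddle point, and eight of ten lie between 23% and 39%; here it is 26%: this step lies inside that span. These steps split at their median reaction energy, +0.9 kcal/mol: the half with the lower reaction energies has its saddle points at a median of 25%, the other half at 38%: in this class the bonds have come less far at the saddle points of the steps with the lower reaction energies; this step is of the half with the lower reaction energies. Over 87 classes computed alike the classes' saddle points lie at a median of 27% in the most downhill third of the classes, by their median reaction energies (-107.9 kcal/mol to -31.5 kcal/mol), of 39% in the middle third and of 51% in the third at the uphill end (-9.5 kcal/mol to +39.7 kcal/mol); this step's class, at +0.9 kcal/mol, stands in the last third; for related steps textbooks know this direction, the more downhill the earlier the saddle point, as the Hammond postulate. On a next step of this step's class allow for 13 points to either side of the class's median: eight of ten or more of its steps lie within that; less far the lower that next step's reaction energy. With the geometries unchanged, a better level, ωB97M-V/def2-TZVP, gives this step a reaction energy of -18.4 kcal/mol. At ωB97M-V/def2-TZVP the median reaction energy for this step's class would be about -5 kcal/mol in place of +0.9 kcal/mol, so over half of the steps counted for it are downhill, not uphill.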